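`C[C:5]#[N+:6][N-:7]c1ccccc1.CS[C:3]#[C:2]C`

Start with what sits on the reacting atoms, as drawn: a methyl group on C5, a phenyl ring on N7, a methylthio group on C3 and a methyl group on C2: `C[C:5]#[N+:6][N-:7]c1ccccc1.CS[C:3]#[C:2]C>>CS[c:3]1[c:5](C)[n:6][n:7](-c2ccccc2)[c:2]1C`. The step drawn here, read from left to right, is a 1,3-dipolar cycloaddition of a nitrile imine to an alkyne.

The nitrile imine is a chain of three atoms: C5, N6 and N7. C5 is joined to N6 by a triple bond. N6 carries the formal positive charge and has no substituent of its own. N7 carries the formal negative charge, and the phenyl ring is bonded to it through a ring carbon. In the alkyne, C3 and C2 are joined by the triple bond. C3 bears the sulfur, and that sulfur bears a methyl group of its own, whereas C2 bears its methyl group directly. Neither reactant has a hydrogen on a reacting atom, and no hydrogen moves in this step. Nothing leaves, either: every atom of both reactants ends up in the one product.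

Two bonds form: C5-C3 and N7-C2. The drawing pairs the sulfur-bearing alkyne carbon with the methyl-bearing end of the chain, and the methyl-bearing alkyne carbon with the phenyl-bearing nitrogen. The other pairing, C3 with N7 and C2 with C5, gives a different product, and that is a different reaction from the one drawn here. C5-N6 and C3-C2 are triple as drawn in the reactants; in the product neither is triple, and both remain bonds of the ring. No bond breaks outright.

The product is a neutral five-membered ring, a pyrazole, with two adjacent ring nitrogens and three ring carbons. In it C3 keeps the methylthio group, C5 and C2 their methyl groups and N7 the phenyl ring, while N6 stays bare.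

Counted from the separated molecules; in this class two molecules meet at the saddle point; all at B3LYP-D3(BJ)/def2-SVP, geometries and harmonic frequencies too, as ideal gases at 298.15 K and 1 atm each. From electronic to Gibbs free energy a barrier adds three changes: zero-point energy, thermal enthalpy, and entropy times minus the temperature. 2.4 kcal/mol in electronic energy, 16.9 kcal/mol in free energy: a correction of +14.5 kcal/mol. The entropy term alone comes to +14.1 kcal/mol: at the saddle point two molecules move as one unit, and free motion has turned into vibration. 108 reactions counted for the class: a median correction of +12.3 kcal/mol, four in five between +11.3 kcal/mol and +13.9 kcal/mol; here it lies over that range. Among these reactions a correction of +12.3 kcal/mol brought the electronic barrier to the one in free energy, within a margin of 1.6 kcal/mol, in at least four cases in five. Here: 2.4 kcal/mol plus 12.3 kcal/mol makes 14.7 kcal/mol, against 16.9 kcal/mol computed: 2.2 kcal/mol apart, outside the margin.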